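The question is which bonds change, and between which labelled atoms, in `CS(=O)(=O)[N:9]=[N+:2]=[N-:6].Fc1ccc([C:4]#[CH:7])cc1>>CS(=O)(=O)[n:9]1[n:2][n:6][cH:7][c:4]1-c1ccc(F)cc1`.

The azide `CS(=O)(=O)[N:9]=[N+:2]=[N-:6]` carries a methanesulfonyl group on N9: N9 is bonded to sulfur, and that sulfur bears two oxygens and a methyl group. Next to N9 stands N2, the middle nitrogen of the azide, with a formal positive charge, and beyond it stands N6, the terminal nitrogen, with a formal negative charge. The alkyne `[CH:7]#[C:4]c1ccc(F)cc1` has two reacting carbons with different substituents: C4 carries a benzene ring, and C7 carries a hydrogen. That benzene ring has a fluorine para to C4.

As drawn, from left to right, this step is a 1,3-dipolar cycloaddition of an azide to an alkyne.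

The ends of the azide chain are N9 and N6, and the carbons of the alkyne are C4 and C7. Two bonds form. N9-C4 joins the nitrogen that bears the methanesulfonyl group to the carbon that bears the fluorophenyl ring. N6-C7 joins the terminal nitrogen to the carbon that bears the hydrogen. No bond is marked as breaking, and every atom of both reactants is present in the product. Three existing bonds change as well. C4-C7 is drawn as a triple bond in the alkyne and is a ring bond in the product. N2-N6 is drawn as a double bond between formally charged nitrogens in the azide and is a ring bond between uncharged nitrogens in the product. N9-N2 is also drawn as a double bond in the azide and, like the others, is an aromatic ring bond in the product.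

The product holds a new five-membered ring of three nitrogens and two carbons. In that ring N9 bears the methanesulfonyl group, C4 bears the fluorophenyl ring, C7 bears its hydrogen, and N2 and N6 bear no substituent.

Counted from the separated molecules; in this class two molecules meet at the saddle point; all at B3LYP-D3(BJ)/def2-SVP, geometries and harmonic frequencies too, as ideal gases at 298.15 K and 1 atm each. Added here are the changes in zero-point energy and thermal enthalpy and the entropy term, which is minus the temperature times the change in entropy. The barrier goes from 12.3 kcal/mol in electronic energy to 24.8 kcal/mol in free energy: by +12.5 kcal/mol. Two molecules become one unit at the saddle point, so free motion turns into vibration: the entropy term alone comes to +12.2 kcal/mol. Over 132 counted reactions of the class: a median of +12.4 kcal/mol, +11.5 kcal/mol to +14.1 kcal/mol for four in five; here it lies inside that range. What to try on a further reaction of the class: add 12.4 kcal/mol, allow a margin of 1.7 kcal/mol; at least four cases in five stayed inside that. 12.3 kcal/mol plus 12.4 kcal/mol makes 24.7 kcal/mol; computed: 24.8 kcal/mol; the gap, 0.1 kcal/mol, lies inside the margin.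

How often such an estimate holds was counted on some computed cases of the class; for further cases it may hold less often.

With the geometries unchanged, a better level, ωB97M-V/def2-TZVP, gives this step an electronic barrier of 20.3 kcal/mol.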